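Let us start with what the board shows: `C1CC1[N+:3](=[CH2:9])[O-:1]` on the left and `C1C[CH:5]=[CH:8]O1` on the right. On the left-hand molecule N3 carries O1, the methylene carbon C9 and a cyclopropyl group. On the right-hand one C8 carries the ring oxygen, and C5 carries a ring methylene. The reaction as we draw it is `C1CC1[N+:3](=[CH2:9])[O-:1].C1C[CH:5]=[CH:8]O1>>C1C[C@@H:5]2[CH2:9][N:3](C3CC3)[O:1][C@@H:8]2O1`: C9-C5 forms, O1-C8 forms, and a new ring of five atoms closes.

Now we swap one group: `C=CC[N+:3](=[CH2:9])[O-:1]` has an allyl group on N3, and the partner is unchanged. The change sits on N3, which takes on no new bond, right beside C9 and O1, the two atoms of this molecule that do.

What would we say from the structures alone? The forecaster reasoned that a cyclopropyl group should release electrons toward N3 through its bent bonds. It pictured the allyl group as a slightly larger, flexible alkyl group. The forecaster argued that a nitrogen richer in electrons would make the molecule a poorer acceptor of electrons from the ring alkene, and that this would slow the cyclopropyl case marginally. The forecaster concluded that the two barriers would come out the same, with any gap too small to count.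

Here the level is ωB97M-V/def2-TZVP//B3LYP-D3(BJ)/def2-SVP in the gas phase, energies are told in electronic energy and a barrier is measured from the separated molecules, save where something else is named. On the two barriers, the blind forecast that the two barriers would come out about the same does not hold: the barrier in electronic energy above the separated molecules at ωB97M-V/def2-TZVP//B3LYP-D3(BJ)/def2-SVP in the gas phase for the cyclopropyl member, 12.4 kcal/mol, is higher than that for the allyl member, 11.1 kcal/mol. The blind forecast of 0.4 kcal/mol for the gap between the two barriers in electronic energy above the separated molecules at ωB97M-V/def2-TZVP//B3LYP-D3(BJ)/def2-SVP in the gas phase came out 0.9 kcal/mol too small. Read member against member, the barrier in electronic energy above the separated molecules at ωB97M-V/def2-TZVP//B3LYP-D3(BJ)/def2-SVP in the gas phase of the allyl member lies 1.3 kcal/mol below that of the cyclopropyl member.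

Now we go to the top of the path in each member and look at the exo transition state. By bond order is meant the Wiberg bond order in the IAO basis, by charge the IAO charge, at B3LYP-D3(BJ)/def2-SVP. Placing each on its path, the transition state is early in both members. The group on N3 stands beside C9 and O1, and we ask about C9-C5 and O1-C8 in turn, then about the charges at their ends. Going through these, the two members are about the same in the mean share of their change in bond order that the two forming bonds have made, the charge on C9, the charge on O1, the charge on C5, the charge on C8 and the synchronicity, all at the transition state.

Then the far side of the step: `C1C[C@@H]2CN(C3CC3)O[C@@H]2O1` for the cyclopropyl member and `C=CCN1C[C@H]2CCO[C@H]2O1` for the allyl member. Across the whole step, the reaction energy in electronic energy between the separate, relaxed molecules of the two sides at ωB97M-V/def2-TZVP//B3LYP-D3(BJ)/def2-SVP in the gas phase for the cyclopropyl member, -40.8 kcal/mol, and that for the allyl member, -41.4 kcal/mol, are about the same. We finish with a second pair of barriers: the barrier in electronic energy above the separated molecules at B3LYP-D3(BJ)/def2-SVP in the gas phase for the allyl member, 5.8 kcal/mol, is lower than that for the cyclopropyl member, 6.9 kcal/mol.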